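What exactly is "the barrier" of this step, and how high is it?

Let us begin with the drawing: `COC(=O)[CH:9]=[N+:1]=[N-:3].Fc1c(F)c(F)c(C[C:6]#[CH:7])c(F)c1F>>COC(=O)[C@H:9]1[N:1]=[N:3][C:6](Cc2c(F)c(F)c(F)c(F)c2F)=[CH:7]1`. On the left, C9 carries the ester group and one hydrogen and is bonded to N1, and N1 is bonded to the terminal N3. On the alkyne, C7 carries its hydrogen, while C6 carries a methylene group joined to a ring with five fluorines. Two bonds form, C9-C7 and N3-C6, which closes a ring of five atoms, and C9-N1 drops to a single bond.

The step drawn here, read from left to right, is a 1,3-dipolar cycloaddition of a diazo compound to an alkyne.

Here is how a blind forecast went, made from the structures alone. The forecaster reasoned that alkynes are poorer dipolarophiles than alkenes in terms of distortion, and that the diazo ester is a stabilised dipole. It inferred its figure for the barrier from those two points. The forecaster reasoned that the triple bond and the diazo unit would give way to a ring with two new sigma bonds, a nitrogen-nitrogen double bond and a carbon-carbon double bond. It judged the step exothermic, and it reasoned that a non-aromatic ring would hold that gain in check.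

Now we need a convention for the numbers. Unless something else is named, an energy here is an electronic energy at ωB97M-V/def2-TZVP on geometries from B3LYP-D3(BJ)/def2-SVP in the gas phase and a barrier is counted from the separated molecules. Starting from the bare electronic energy, the calculation arrives at a barrier that comes to 17.6 kcal/mol above the separated molecules, in electronic energy at ωB97M-V/def2-TZVP//B3LYP-D3(BJ)/def2-SVP in the gas phase. On the height of the climb, the blind forecast of 22.0 kcal/mol for the barrier in electronic energy above the separated molecules at ωB97M-V/def2-TZVP//B3LYP-D3(BJ)/def2-SVP in the gas phase was 4.4 kcal/mol too high.

The same saddle point can be quoted in other kinds of energy, so let us take them in turn. Next stands a barrier that comes to 18.7 kcal/mol above the separated molecules, in electronic energy with zero-point energy at ωB97M-V/def2-TZVP//B3LYP-D3(BJ)/def2-SVP in the gas phase. The enthalpy of activation is the heat content of the saddle point minus that of the starting molecules, with vibrations and thermal motion included. Its computed value is a barrier that comes to 18.2 kcal/mol above the separated molecules, in enthalpy at ωB97M-V/def2-TZVP//B3LYP-D3(BJ)/def2-SVP in the gas phase. Free energy comes next, with a barrier that comes to 32.8 kcal/mol above the separated molecules, in free energy (harmonic, 1 atm) at ωB97M-V/def2-TZVP//B3LYP-D3(BJ)/def2-SVP in the gas phase. Treating the low modes after Grimme gives a barrier that comes to 33.6 kcal/mol above the separated molecules, in free energy (low modes after Grimme, 1 atm) at ωB97M-V/def2-TZVP//B3LYP-D3(BJ)/def2-SVP in the gas phase. Two values carry the other standard state: a barrier that comes to 30.9 kcal/mol above the separated molecules, in free energy (harmonic, 1 M) at ωB97M-V/def2-TZVP//B3LYP-D3(BJ)/def2-SVP in the gas phase and a barrier that comes to 31.7 kcal/mol above the separated molecules, in free energy (low modes after Grimme, 1 M) at ωB97M-V/def2-TZVP//B3LYP-D3(BJ)/def2-SVP in the gas phase.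

There remains the question of where the count starts. A second starting point brings a barrier that comes to 25.3 kcal/mol above the complex of the two partners, in electronic energy at ωB97M-V/def2-TZVP//B3LYP-D3(BJ)/def2-SVP in the gas phase. The same zero also yields a barrier that comes to 27.1 kcal/mol above the complex of the two partners, in free energy (low modes after Grimme, 1 atm) at ωB97M-V/def2-TZVP//B3LYP-D3(BJ)/def2-SVP in the gas phase. Counted from the complex of the two partners the barrier in electronic energy at B3LYP-D3(BJ)/def2-SVP in the gas phase is 11.3 kcal/mol higher than counted from the separated molecules. The depth of the complex is no sharp number here: in a double-zeta basis close partners borrow each other's basis functions, and that lowers both the complex and the transition state by a few kcal/mol against the separated molecules.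

That leaves the place where the step leads. The path shows a reaction energy that comes to -37.7 kcal/mol between the minima at the two ends of the path, in electronic energy at B3LYP-D3(BJ)/def2-SVP in the gas phase. The triple-zeta figure is a reaction energy that comes to -41.9 kcal/mol between the minima at the two ends of the path, in electronic energy at ωB97M-V/def2-TZVP//B3LYP-D3(BJ)/def2-SVP in the gas phase. The separated species give a reaction energy that comes to -49.5 kcal/mol between the separate, relaxed molecules of the two sides, in electronic energy at ωB97M-V/def2-TZVP//B3LYP-D3(BJ)/def2-SVP in the gas phase. The blind forecast of -37.0 kcal/mol for the reaction energy in electronic energy between the separate, relaxed molecules of the two sides at ωB97M-V/def2-TZVP//B3LYP-D3(BJ)/def2-SVP in the gas phase was 12.5 kcal/mol too high.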